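Which of the two ring closures open to `[N-]=[N+]=Nc1ccc(F)cc1` and `C=C(C)OCC` has the lower barrier, and what sets their transition states apart?

Both paths start from the same two molecules, the azide `Fc1ccc([N:6]=[N+:7]=[N-:2])cc1` and the enol ether `CCO[C:8](C)=[CH2:1]`, and they differ in which end of the azide meets which alkene carbon. In the azide, N6 carries the fluorophenyl ring, N7 stands in the middle of the chain and N2 is the terminal nitrogen. In the enol ether, C8 carries the ethoxy group and the methyl group, and C1 is the methylene end.

On the substituted carbon at substituted nitrogen path, drawn as `Fc1ccc([N:6]=[N+:7]=[N-:2])cc1.CCO[C:8](C)=[CH2:1]>>CCO[C@:8]1(C)[N:6](c2ccc(F)cc2)[N:7]=[N:2][CH2:1]1`, N6-C8 and N2-C1 are the two bonds that form. On the substituted carbon at terminal nitrogen path, drawn as `Fc1ccc([N:6]=[N+:7]=[N-:2])cc1.CCO[C:8](C)=[CH2:1]>>CCO[C@:8]1(C)[N:2]=[N:7][N:6](c2ccc(F)cc2)[CH2:1]1`, N6-C1 and N2-C8 form instead. In both, the double bonds C8-C1 and N6-N7 drop to single bonds. Each product holds a ring of five atoms: the azide chain N6, N7, N2 supplies three of them and the alkene carbons C8 and C1 supply two. The two products differ in the neighbour of N6: it is the carbon with the ethoxy group, C8, on one path and the methylene carbon, C1, on the other.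

Three things are open. How far has each new bond come at each transition state? How high is each barrier? And where do the two transition states differ in charge?

For the structures at the saddle points, the bond orders are of Wiberg's kind, in the IAO basis and the charges are IAO charges, at B3LYP-D3(BJ)/def2-SVP. In each transition state the reacting atoms form a ring of five atoms. Take the substituted carbon at substituted nitrogen path: N6-C8 at the transition state of the substituted carbon at substituted nitrogen path, 2.31 Å, is longer than N2-C1, 2.03 Å. As for progress, N2-C1 is further along than N6-C8 at the transition state of the substituted carbon at substituted nitrogen path. The other path gives a different geometry: N6-C1 at the transition state of the substituted carbon at terminal nitrogen path, 2.12 Å, and N2-C8, 2.14 Å, are about the same. Where does each transition state stand between the starting molecules and the ring? The transition state is early in both paths.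

Now the heights. Energies are given in electronic energy at ωB97M-V/def2-TZVP//B3LYP-D3(BJ)/def2-SVP in the gas phase and a barrier is counted from the separated molecules, unless something else is named. Setting the two paths side by side, from the substituted carbon at substituted nitrogen path to the substituted carbon at terminal nitrogen path the barrier in electronic energy above the separated molecules at ωB97M-V/def2-TZVP//B3LYP-D3(BJ)/def2-SVP in the gas phase goes up by 4.1 kcal/mol, from 20.7 kcal/mol to 24.8 kcal/mol. On these barriers, the substituted carbon at substituted nitrogen path is favoured over the substituted carbon at terminal nitrogen path, of the paths computed. For comparison, the barrier in electronic energy above the separated molecules at B3LYP-D3(BJ)/def2-SVP in the gas phase on the substituted carbon at substituted nitrogen path, 12.8 kcal/mol, is lower than that on the substituted carbon at terminal nitrogen path, 18.6 kcal/mol. For the products, the reaction energy in electronic energy between the separate, relaxed molecules of the two sides at ωB97M-V/def2-TZVP//B3LYP-D3(BJ)/def2-SVP in the gas phase on the substituted carbon at terminal nitrogen path, -28.5 kcal/mol, is higher than that on the substituted carbon at substituted nitrogen path, -30.6 kcal/mol.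

What differs in the charges of the two transition states? Start at the alkene carbons. On the substituted carbon at substituted nitrogen path, C8 and C1 show a charge of 0.28 e on C8 at the transition state of the substituted carbon at substituted nitrogen path and a charge of -0.35 e on C1. On the substituted carbon at terminal nitrogen path, C8 and C1 show a charge of 0.22 e on C8 at the transition state of the substituted carbon at terminal nitrogen path and a charge of -0.31 e on C1. At the terminal nitrogen, the charge on N2 at the transition state of the substituted carbon at substituted nitrogen path, -0.17 e, and that at the transition state of the substituted carbon at terminal nitrogen path, -0.18 e, are about the same. At the nitrogen that carries the fluorophenyl ring, the charge on N6 at the transition state of the substituted carbon at substituted nitrogen path, -0.24 e, is more negative than that at the transition state of the substituted carbon at terminal nitrogen path, -0.18 e. Does the charge on N6 at the transition state go along with the barrier here? In this pair the lower barrier in electronic energy above the separated molecules at ωB97M-V/def2-TZVP//B3LYP-D3(BJ)/def2-SVP in the gas phase goes with the more negative charge on N6 at the transition state.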